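`CCC[C:5]#[N+:6][S-:3].C1COC([C:7]#[N:8])O1`

What does one group on C5 do to the barrier of a ring-forming step? The propyl member is drawn as `CCC[C:5]#[N+:6][S-:3].C1COC([C:7]#[N:8])O1>>CCC[c:5]1[n:6][s:3][c:7](C2OCCO2)[n:8]1`, and the 1,3-dioxolan-2-yl member as `C1COC([C:5]#[N+:6][S-:3])O1.C1COC([C:7]#[N:8])O1>>C1COC([c:5]2[n:6][s:3][c:7](C3OCCO3)[n:8]2)O1`. In both members C5 is joined to N6 and N6 to S3, with a formal positive charge on N6 and a formal negative charge on S3. C7 and N8 are the two ends of the cyano group of the second molecule, `[N:8]#[C:7]C1OCCO1`, which is the same in both reactions. C5-N8 and S3-C7 form in the step.

The one change stands on C5: a three-carbon chain in `CCC[C:5]#[N+:6][S-:3]`, and in `[S-:3][N+:6]#[C:5]C1OCCO1` the carbon between the two oxygens of a dioxolane ring. The group sits directly on an atom that gains a bond, and S3, the atom at the other new bond, lies two bonds away from C5. Does the barrier respond to this exchange? Does the response reach only C5-N8, or S3-C7 as well? And where does each step end?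

Here the level is ωB97M-V/def2-TZVP//B3LYP-D3(BJ)/def2-SVP in the gas phase, energies are told in electronic energy and a barrier is measured from the separated molecules, save where something else is named. For the exchange of the group on C5, going from the propyl member to the 1,3-dioxolan-2-yl member lowers the barrier in electronic energy above the separated molecules at ωB97M-V/def2-TZVP//B3LYP-D3(BJ)/def2-SVP in the gas phase by 2.0 kcal/mol, from 4.3 kcal/mol to 2.3 kcal/mol.

Each member's transition state comes next. By bond order is meant the Wiberg bond order in the IAO basis, at B3LYP-D3(BJ)/def2-SVP. The transition state is early in both members. The group stands on C5, and C5-N8 is the bond to ask about now: C5-N8 at the transition state of the 1,3-dioxolan-2-yl member, 2.22 Å, is longer than that bond at the transition state of the propyl member, 2.18 Å. The optimised structure of the propyl member has C5-N8 at 2.18 Å and S3-C7 at 2.51 Å at the transition state of the propyl member, and that of the other member has C5-N8 at 2.22 Å and S3-C7 at 2.53 Å at the transition state of the 1,3-dioxolan-2-yl member. What of S3-C7, and how far has each bond moved in its order? The two members are about the same in the S3-C7 distance, the share of its change in bond order that C5-N8 has made and the share of its change in bond order that S3-C7 has made, all at the transition state.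

Each step ends in the closed ring, as in `CCCc1nsc(C2OCCO2)n1` and `C1COC(c2nsc(C3OCCO3)n2)O1`, and the reaction energy in electronic energy between the separate, relaxed molecules of the two sides at ωB97M-V/def2-TZVP//B3LYP-D3(BJ)/def2-SVP in the gas phase for the 1,3-dioxolan-2-yl member, -63.6 kcal/mol, is lower than that for the propyl member, -58.8 kcal/mol. Beside the barriers named above stands one other pair: the barrier in electronic energy above the separated molecules at B3LYP-D3(BJ)/def2-SVP in the gas phase for the propyl member, 0.4 kcal/mol, is higher than that for the 1,3-dioxolan-2-yl member, -1.6 kcal/mol.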